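A: The bonds to make and break in `FC(F)(F)[C@H:2]([CH2:1][CH:4]=[CH2:7])[C:3](C(F)(F)F)=[CH2:8]>>FC(F)(F)/[CH:2]=[C:3](\C(F)(F)F)[CH2:8][CH2:7][CH:4]=[CH2:1]`: C7-C8 forms, C1-C2 breaks.

B: Where do those four atoms stand in the reactant?

A: C1 is bonded to C2 and to C4, and C4 carries a double bond to C7. C2 is bonded to C3, and C3 carries a double bond to C8. C7 and C8 are the two methylene ends of those double bonds.

B: And what else has to change in the drawing?

A: C4-C1 rises to a double bond and C2-C3 rises to a double bond, while C7-C4 drops to a single bond and C3-C8 drops to a single bond. One trifluoromethyl group stands on C2 and one on C3, on both sides of the arrow.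

B: What is the name of the step?

A: As drawn, from left to right, this step is a Cope rearrangement.

B: And the saddle point?

A: There the reacting atoms C1, C2, C3, C8, C7 and C4 form a ring of six atoms, a chair. It and the minima on both sides were optimised at B3LYP-D3(BJ)/def2-SVP in gas phase. Every other level is a single point on those structures.

B: Then what is open? How high is the barrier at the level of those structures, and what does each other level do to it? What is the reaction energy at each?

A: One convention comes ahead of any number. Unless the sentence names something else, read every energy as electronic energy at B3LYP-D3(BJ)/def2-SVP in the gas phase and every barrier as measured from the reactant at its lowest located minimum.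

B: Begin with the shifts, one level at a time.

A: Take the names in turn, one functional after another. Set against B3LYP-D3(BJ)/def2-SVP, B3LYP/6-31G(d)//B3LYP-D3(BJ)/def2-SVP raises the barrier, counted from the reactant at its lowest located minimum, by 1.1 kcal/mol; both barriers are in electronic energy in the gas phase.

B: And the next level on that basis set?

A: Set against B3LYP-D3(BJ)/def2-SVP, B3LYP-D3(BJ)/6-31G(d)//B3LYP-D3(BJ)/def2-SVP lowers the barrier, counted from the reactant at its lowest located minimum, by 1.5 kcal/mol; both barriers are in electronic energy in the gas phase.

B: Now the other two levels.

A: Set against B3LYP-D3(BJ)/def2-SVP, M06-2X/6-31G(d)//B3LYP-D3(BJ)/def2-SVP raises the barrier, counted from the reactant at its lowest located minimum, by 1.8 kcal/mol; both barriers are in electronic energy in the gas phase. Set against B3LYP-D3(BJ)/def2-SVP, ωB97X-D/def2-TZVP//B3LYP-D3(BJ)/def2-SVP raises the barrier, counted from the reactant at its lowest located minimum, by 6.3 kcal/mol; both barriers are in electronic energy in the gas phase.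

B: What are the barriers themselves, in that order?

A: One set of structures, the saddle point and the minima on both sides as optimised at B3LYP-D3(BJ)/def2-SVP, gives a barrier in electronic energy above the reactant at its lowest located minimum in the gas phase of 31.1 kcal/mol at B3LYP-D3(BJ)/def2-SVP, 32.2 kcal/mol at B3LYP/6-31G(d), 29.6 kcal/mol at B3LYP-D3(BJ)/6-31G(d), 32.9 kcal/mol at M06-2X/6-31G(d) and 37.4 kcal/mol at ωB97X-D/def2-TZVP.

B: Now the reaction energy at each level, in the same order.

A: The step as drawn comes with a 4.8 kcal/mol reaction energy at B3LYP-D3(BJ)/def2-SVP in the gas phase, in electronic energy, between the reactant and the product, each at its lowest located minimum. Beside it stand a 3.7 kcal/mol reaction energy at B3LYP/6-31G(d)//B3LYP-D3(BJ)/def2-SVP in the gas phase, in electronic energy, between the reactant and the product, each at its lowest located minimum and a 3.9 kcal/mol reaction energy at B3LYP-D3(BJ)/6-31G(d)//B3LYP-D3(BJ)/def2-SVP in the gas phase, in electronic energy, between the reactant and the product, each at its lowest located minimum. Then come a 4.7 kcal/mol reaction energy at M06-2X/6-31G(d)//B3LYP-D3(BJ)/def2-SVP in the gas phase, in electronic energy, between the reactant and the product, each at its lowest located minimum and a 4.2 kcal/mol reaction energy at ωB97X-D/def2-TZVP//B3LYP-D3(BJ)/def2-SVP in the gas phase, in electronic energy, between the reactant and the product, each at its lowest located minimum.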